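What has to be made and broken in `C1CCC(/[CH:4]=[CH:9]/[CH2:1][O:6][C:3]#[N:7])C1>>C1CCC([C@@H:4]([N:7]=[C:3]=[O:6])[CH:9]=[CH2:1])C1`? The new bond is N7-C4, and the bond that is lost is O6-C1. The step drawn here, read from left to right, is a [3,3]-sigmatropic rearrangement of an allylic cyanate or thiocyanate to an isocyanate or isothiocyanate.

What is the starting molecule? Its backbone is a chain of three carbons, C4, C9 and C1, with a double bond between C4 and C9, drawn trans. C1 is a methylene carbon and bears O6. O6 bears C3, and C3 is joined to N7 by a triple bond, which makes the group on C1 a cyano group held through oxygen. C9 carries one hydrogen. C4 carries one hydrogen and a cyclopentyl group.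

What does the cyclopentyl group contribute to the bond changes? The cyclopentane ring has five carbons, none of them labelled, and it is attached to C4 through one of them. None of its bonds stands among those that change.

What happens to the remaining bonds of the chain? At the oxygen end, C3-O6 rises to a double bond and N7-C3 drops to a double bond. At the carbon end, C1-C9 rises to a double bond and C9-C4 drops to a single bond.

Which atoms take part at the saddle point? The six reacting atoms, taken in the order N7, C3, O6, C1, C9, C4, form a ring there, with N7-C4 forming and O6-C1 breaking across it.

What is new in the product? C4 is now a stereocentre as drawn, bearing N7 of an isocyanate group, a vinyl group made up of C9 and C1, the cyclopentyl group and one hydrogen.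

Electronic energies in the gas phase, barriers from the reactant at its lowest located minimum; both levels on geometries from B3LYP-D3(BJ)/def2-SVP.

19.8 kcal/mol at M06-2X/def2-TZVP, 17.2 kcal/mol at ωB97M-V/def2-TZVP: this step's barrier moves by -2.6 kcal/mol between the two. The 165 steps of its class computed alike show -2.2 kcal/mol in the median for that change, eight of ten between -2.8 kcal/mol and -1.1 kcal/mol: this step lies inside that span. Add the class's median to a barrier at M06-2X/def2-TZVP: in eight of ten or more of these steps the sum lay within 1.1 kcal/mol of the barrier at ωB97M-V/def2-TZVP; on a next step of the class allow for as much. This step's own sum, 17.6 kcal/mol, misses its barrier at ωB97M-V/def2-TZVP by 0.4 kcal/mol: within the allowance.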